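`Fc1ccccc1[C@H:1]1[CH2:3][C@H:7]2[CH:5]=[CH:6][C@@H:4]1[CH:2]=[CH:9]2>>Fc1ccccc1[CH:1]=[CH2:3].[cH:7]1[cH:5][cH:6][cH:4][cH:2][cH:9]1`

`O=C(C(F)(F)F)[C@@H:1]1[CH2:3][C@@H:7]2[CH:5]=[CH:6][C@H:4]1[CH:2]=[CH:9]2>>O=C(C(F)(F)F)[CH:1]=[CH2:3].[cH:7]1[cH:5][cH:6][cH:4][cH:2][cH:9]1`

Read from left to right, both reactions drawn here are of one class: each is a retro-Diels-Alder loss of an alkene from a bicyclooctadiene to an arene.

The one change between the two structures sits on C1: the 2-fluorophenyl member carries a 2-fluorophenyl group there, and the trifluoroacetyl member carries a trifluoroacetyl group. The rest of the skeleton is the same in both, and so are the labels. Each molecule has two bridgehead carbons, C4 and C7, joined by three bridges of two carbons each. One bridge is saturated and runs through C1 and C3, with C3 a plain methylene. The other two bridges are the double bonds C5-C6 and C2-C9.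

In both reactions two bonds break, C4-C1 and C7-C3, and these are the two bonds that tie the saturated bridge to the bridgeheads. No bond forms between atoms that were apart. C1-C3 rises to a double bond, and that bridge comes away as an alkene. The six carbons left behind, C7, C5, C6, C4, C2 and C9, already form one ring, and that ring becomes benzene.

The changed group stands directly on a reacting atom: C1 is one end of the breaking bond C4-C1 and one end of the new double bond C1-C3. In the 2-fluorophenyl member, C1 is bonded to an aromatic ring carbon, and the fluorine sits on the ring carbon next to it. In the trifluoroacetyl member, C1 is bonded to a carbonyl carbon, which also carries the trifluoromethyl group. Each reaction gives benzene and an alkene that keeps its group on C1, with C3 as the methylene end.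

Gaps of 1.0 kcal/mol or less are left uncalled; one set of geometries, from the gas phase, serves both media; the numbers compared are electronic energies at B3LYP-D3(BJ)/def2-SVP; the zero of both barriers is the reactant at its lowest located minimum.

For the 2-fluorophenyl member the barrier in the gas phase is 23.2 kcal/mol, for the trifluoroacetyl member it is 18.2 kcal/mol: the trifluoroacetyl member has the lower barrier, by 5.0 kcal/mol.

The 2-fluorophenyl member comes to a barrier of 22.6 kcal/mol in a conductor-like polarizable continuum model of acetonitrile, the trifluoroacetyl member to one of 16.2 kcal/mol; the gap is 6.4 kcal/mol, and the lower barrier is the trifluoroacetyl member's.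

The change from the gas phase to the conductor-like model of acetonitrile moves the 2-fluorophenyl member's barrier by -0.6 kcal/mol and the trifluoroacetyl member's by -2.0 kcal/mol: the gap (the trifluoroacetyl member's barrier less the 2-fluorophenyl member's) goes from -5.0 kcal/mol to -6.4 kcal/mol and so moves by 1.4 kcal/mol.

For the 130 pairs counted in this class, which 110 reactions make up, the sizes of the moves have these medians: 0.6 kcal/mol for a barrier, 0.3 kcal/mol for a gap; for eight of ten gaps the move is 0.8 kcal/mol or less; of the 61 pairs whose gap is called in the gas phase, the order in the conductor-like model of acetonitrile is the same in 59, the reverse in none and too close to call in 2; the class's count takes in this pair too.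

With a further pair of the class in view, what the gap is in the gas phase serves as the estimate in the conductor-like model of acetonitrile, and eight of ten stay within 0.8 kcal/mol of that; against a gap's 0.3 kcal/mol, a barrier's own median move is 0.6 kcal/mol: twice as much or more; these numbers are on the change of medium alone, not on how true the continuum model is.

Worked on this pair: a move of 1.4 kcal/mol, beyond the allowance of 0.8 kcal/mol; and the order stands: the lower barrier is the trifluoroacetyl member's in the gas phase and in the conductor-like model of acetonitrile.

How often such an estimate holds was counted on some computed cases of the class; for further cases it may hold less often.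

The gas-phase barriers are better taken from ωB97M-V/def2-TZVP, which on the same geometries gives 31.5 kcal/mol for the 2-fluorophenyl member and 26.8 kcal/mol for the trifluoroacetyl member.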